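`CC(C)/[N:2]=[C:6](\C)[O:8][c:1]1ccccc1`

Which bonds have to be made and broken? C1-N2 has to form and C1-O8 has to break, in this reaction as drawn: `CC(C)/[N:2]=[C:6](\C)[O:8][c:1]1ccccc1>>CC(C)[N:2]([C:6](C)=[O:8])[c:1]1ccccc1`.

As drawn, from left to right, this step is a Chapman rearrangement.

What is the molecule on the left? It is a phenyl imidate. C6 carries a methyl group, a double bond to N2 and a single bond to O8. N2 carries an isopropyl group as its other partner. O8 links C6 to C1, and C1 is the phenyl ring carbon that bears the oxygen.

What is the molecule on the right? It is an amide with no hydrogen on its nitrogen. N2 has three carbon partners: the isopropyl group, C1 of the phenyl ring and C6 of the acetyl group.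

What happens to the bonds between O8, C6 and N2? O8-C6 rises to a double bond, and C6-N2 drops to a single bond.

What links the old partner of C1 to its new one? That link is C6 alone, with O8 and N2 both bonded to it. C1 passes from O8 to N2, the atoms on either side of that one carbon.

Reaction energies are differences between the reactant and the product, each at its lowest located minimum; electronic energies in the gas phase are used throughout; both levels are run on one set of geometries, from B3LYP-D3(BJ)/def2-SVP.

From B3LYP-D3(BJ)/def2-SVP to B3LYP-D3(BJ)/def2-TZVP this step's reaction energy goes from -21.0 kcal/mol to -19.5 kcal/mol, a shift of +1.5 kcal/mol.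

Over 151 counted steps of this class, the median shift is +1.0 kcal/mol and eight of ten fall between +0.2 kcal/mol and +1.6 kcal/mol; this step is among those counted and lies inside that span.

With a further step of this class in hand, the reaction energy at B3LYP-D3(BJ)/def2-TZVP is estimated as the one at B3LYP-D3(BJ)/def2-SVP plus 1.0 kcal/mol, allowing 0.8 kcal/mol, that span's farthest reach from its median; the margin tells how well the one level can stand in for the other in this class, not how accurate either is.

Applied to this step, the rule turns -21.0 kcal/mol into -20.0 kcal/mol (plus 1.0 kcal/mol), where B3LYP-D3(BJ)/def2-TZVP gives -19.5 kcal/mol; the difference, 0.5 kcal/mol, is inside the margin.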